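`C[N+:2](C)([CH2:6][CH3:8])[CH-:7][c:9]1ccc(Cl)cc1`

Two methyl groups sit on the positively charged nitrogen N2 in `C[N+:2](C)([CH2:6][CH3:8])[CH-:7][c:9]1ccc(Cl)cc1>>[CH2:8]=[CH2:6].C[N:2](C)[CH2:7][c:9]1ccc(Cl)cc1`, and its other two bonds run to the ethyl group, through C6 with C8 at the methyl end, and to the negatively charged carbon C7. C7 carries one hydrogen and, through C9, a benzene ring with a chlorine para to that attachment. As drawn, from left to right, this step is an alpha',beta elimination of a free ammonium ylide over five centres, the ylide carbon taking the beta hydrogen, giving an alkene and a tertiary amine. The reactant `[CH3:8][CH2:6][N+:2](C)(C)[CH-:7][c:9]1ccc(Cl)cc1` is one molecule with formal charges of opposite sign on the neighbouring atoms N2 and C7, and no net charge. C8 is a methyl carbon, with H8 as one of its three hydrogens, and C6 is a methylene carbon. The product side holds two separate molecules. One is ethene, `[CH2:8]=[CH2:6]`, built from C6 and C8 with four hydrogens. The other is the uncharged amine `C[N:2](C)[CH2:7][c:9]1ccc(Cl)cc1`, in which C7 is a methylene carbon between N2 and C9, with H8 as its second hydrogen. The new bond to hydrogen is H8-C7: H8 passes to C7 from C8, and H8-C8 is gone. C6-N2 breaks, and this is the link between the two product molecules. C8-C6 rises to a double bond. One set of geometries, optimised at B3LYP-D3(BJ)/def2-SVP, serves both levels; by reaction energy is meant the difference between the separate, relaxed molecules of the two sides; the comparison is of electronic energies in the gas phase. From B3LYP/def2-SVP to B3LYP-D3(BJ)/def2-SVP this step's reaction energy goes from -34.4 kcal/mol to -26.5 kcal/mol; that is a shift of +7.9 kcal/mol. Among the 34 steps counted for this class, the median shift is +7.7 kcal/mol and eight of ten fall between +6.8 kcal/mol and +7.9 kcal/mol; this step is among those counted and lies at the upper end of that span. On a further step of the class, the class's rule gives that step's reaction energy at B3LYP-D3(BJ)/def2-SVP as the one at B3LYP/def2-SVP plus 7.7 kcal/mol, with a margin of 0.9 kcal/mol (how far that span reaches from its median); it is the shift's spread that the margin measures: how near either level comes to the true value is another matter. On this step: -34.4 kcal/mol plus 7.7 kcal/mol gives -26.7 kcal/mol, where B3LYP-D3(BJ)/def2-SVP gives -26.5 kcal/mol, a gap of 0.2 kcal/mol, inside the margin.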